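`CO[C:3]1=[CH:1][C@H:9](c2ccoc2)[C:5]1=O`

The reactant is a four-membered carbocycle that holds a ketone carbonyl and a carbon-carbon double bond, with a methoxy group and a furan ring as its two substituents. C3 bears the methoxy group and is bonded to the carbonyl carbon C5. C9, the other ring neighbour of C5, bears the furan ring and one hydrogen. C1 carries a hydrogen and is joined to C3 by the ring double bond and to C9 by a single bond. The reaction as drawn is `CO[C:3]1=[CH:1][C@H:9](c2ccoc2)[C:5]1=O>>CO[C:3](/[CH:1]=[CH:9]\c1ccoc1)=[C:5]=O`. Between the two structures, C5-C9 breaks and the ring opens. C3-C1 drops to a single bond, C1-C9 rises to a double bond, and C5-C3 gains double-bond character, so C5 ends up doubly bonded to both C3 and its oxygen. As drawn, from left to right, this step is an electrocyclic ring opening of a cyclobutenone to a vinylketene.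

Several questions stand open. How high does the saddle point of this opening lie above the ring? How does that height vary with the level of theory on the same geometries? What does a continuum medium do to it? And where does the step end in energy?

For what comes next, unless the sentence names something else, read every energy as electronic energy at ωB97M-V/def2-TZVP on geometries from B3LYP-D3(BJ)/def2-SVP in the gas phase and every barrier as measured from the minimum at the reactant end of the path. The calculation assigns the opening of the ring a barrier of 34.6 kcal/mol in electronic energy above the minimum at the reactant end of the path at ωB97M-V/def2-TZVP//B3LYP-D3(BJ)/def2-SVP in the gas phase. The same stationary points can also be evaluated at other levels. With the saddle point and the minima on both sides kept as optimised at B3LYP-D3(BJ)/def2-SVP, the barrier in electronic energy above the minimum at the reactant end of the path in the gas phase comes to 29.7 kcal/mol at B3LYP-D3(BJ)/def2-SVP, 33.6 kcal/mol at M06-2X/def2-TZVP, 35.4 kcal/mol at ωB97X-D/6-311+G(d,p) and 34.6 kcal/mol at ωB97M-V/def2-TZVP. Two of these levels can then be set directly against the level of the geometries. With B3LYP-D3(BJ)/def2-SVP as the reference, M06-2X/def2-TZVP//B3LYP-D3(BJ)/def2-SVP gives a barrier, counted from the minimum at the reactant end of the path, that is 3.9 kcal/mol higher, in electronic energy in the gas phase. With B3LYP-D3(BJ)/def2-SVP as the reference, ωB97X-D/6-311+G(d,p)//B3LYP-D3(BJ)/def2-SVP gives a barrier, counted from the minimum at the reactant end of the path, that is 5.7 kcal/mol higher, in electronic energy in the gas phase.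

The last variation concerns the surroundings, with two continuum models for each of two solvents. For the first solvent, at B3LYP-D3(BJ)/def2-SVP, in electronic energy, a conductor-like polarizable continuum model of acetonitrile in place of the gas phase moves the barrier, counted from the minimum at the reactant end of the path, by 0.8 kcal/mol: the two values count as about the same. The second model of that solvent gives its own answer: at B3LYP-D3(BJ)/def2-SVP, in electronic energy, the SMD (solvation model based on density) continuum model of acetonitrile in place of the gas phase raises the barrier, counted from the minimum at the reactant end of the path, by 1.1 kcal/mol. The other solvent is treated in the same two ways. With the first model, at B3LYP-D3(BJ)/def2-SVP, in electronic energy, a conductor-like polarizable continuum model of toluene in place of the gas phase moves the barrier, counted from the minimum at the reactant end of the path, by 0.5 kcal/mol: the two values count as about the same. With the second, at B3LYP-D3(BJ)/def2-SVP, in electronic energy, the SMD (solvation model based on density) continuum model of toluene in place of the gas phase moves the barrier, counted from the minimum at the reactant end of the path, by 0.9 kcal/mol: the two values count as about the same.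

There remains the end of the path. The step has a 9.3 kcal/mol reaction energy in electronic energy between the minima at the two ends of the path at B3LYP-D3(BJ)/def2-SVP in the gas phase. It also has a 13.1 kcal/mol reaction energy in electronic energy between the minima at the two ends of the path at ωB97M-V/def2-TZVP//B3LYP-D3(BJ)/def2-SVP in the gas phase.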